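The bonds to be made and broken carry the atom labels of `O=[c:6]1[o:3][n:2][c:9](-[c:1]2ccc(Oc3ccccc3)nc2)[o:8]1>>O=[C:6]=[O:3].c1ccc(Oc2cc[c:1]([N:2]=[C:9]=[O:8])cn2)cc1`. As drawn, from left to right, this step is a loss of carbon dioxide from a dioxazolone to an isocyanate (the Lossen type). One bond forms, C1-N2, and three break: C1-C9, N2-O3 and C6-O8. The reactant `O=[c:6]1[o:3][n:2][c:9](-[c:1]2ccc(Oc3ccccc3)nc2)[o:8]1` is built around a five-membered ring of C6, O3, N2, C9 and O8. C6 carries a carbonyl oxygen outside the ring and is bonded to both ring oxygens, O3 and O8. O3 is joined to N2, and O8 is joined to C9. C9 stands between N2 and O8 and carries the substituent through C1. C1 is a carbon of a pyridine ring. One ring carbon separates C1 from the pyridine nitrogen, and the ring carbon opposite C1 bears a phenoxy group through its oxygen. The pyridine ring beyond C1 and the phenoxy group hold none of the bonds that change. No atom carries a formal charge on either side of the reaction, and one molecule gives two. Breaking N2-O3 and C6-O8 cuts the five-membered ring in two places, so one fragment holds C6, O3 and the carbonyl oxygen, and the other holds N2, C9 and O8. On the C6 side, O3-C6 rises to a double bond, which gives `O=[C:6]=[O:3]`, with C6 as its central carbon. On the other side, C9-O8 rises to a double bond, C1-C9 breaks and C1-N2 forms. In `[O:8]=[C:9]=[N:2][c:1]1ccc(Oc2ccccc2)nc1`, the pyridine ring stands on N2, C9 is the central carbon between N2 and O8, and O8 is a terminal oxygen. Barriers from the reactant at its lowest located minimum, in electronic energy, in the gas phase, on geometries optimised at B3LYP-D3(BJ)/def2-SVP. Between B3LYP-D3(BJ)/def2-SVP and ωB97M-V/def2-TZVP this step's barrier moves by +2.9 kcal/mol: from 41.4 kcal/mol to 44.3 kcal/mol. For that change the class's median is +3.4 kcal/mol over 132 steps computed alike; eight of ten lie between +2.7 kcal/mol and +4.7 kcal/mol; this step lies inside that span. In eight of ten or more of these steps the class's median, added to the barrier at B3LYP-D3(BJ)/def2-SVP, gave the barrier at ωB97M-V/def2-TZVP to within 1.3 kcal/mol: on a next step of the class computed alike allow for that much. Held against this step: the sum, 44.8 kcal/mol, lies 0.5 kcal/mol from the barrier at ωB97M-V/def2-TZVP, 44.3 kcal/mol: inside the allowance.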